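The methoxycarbonyl member, as drawn: `COC(=O)[CH:5]=[N+:6]=[N-:2].c1coc([C:9]#[CH:8])n1>>COC(=O)[C@H:5]1[N:6]=[N:2][C:9](c2ncco2)=[CH:8]1`. The methyl member, as drawn: `C[CH:5]=[N+:6]=[N-:2].c1coc([C:9]#[CH:8])n1>>C[C@H:5]1[N:6]=[N:2][C:9](c2ncco2)=[CH:8]1`. Taken from left to right as drawn, the one reaction is a 1,3-dipolar cycloaddition of a diazo compound to an alkyne and so is the other.

The alkyne is the same in both reactions: an oxazole ring whose carbon between oxygen and nitrogen carries C9, with C8 at the open end of the alkyne, bearing its hydrogen. That alkyne stands on the left-hand side of each reaction beside a diazo compound with the chain C5, N6, N2, where N6 has a formal plus charge and N2 a formal minus charge. On the right-hand side of each reaction stands one five-membered ring of C5, N6, N2, C9 and C8, with the oxazole on C9. Two bonds form, C5-C8 and N2-C9, and they close that ring. C5-N6 drops to a single bond and C8-C9 drops to a double bond. The formal charges on N6 and N2 are gone, and no pair of bonded atoms comes apart. The one group changed is the one on C5: a methoxycarbonyl group in the methoxycarbonyl member, a methyl group in the methyl member. On the left-hand side it sits on the diazo carbon C5, on the right-hand side on the ring carbon C5, and on both sides that is an atom whose bonds change.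

Which member has the lower, that is the more negative, reaction energy is said only for differences above 1.0 kcal/mol; structures are not part of the comparison: reactants and products are those of B3LYP-D3(BJ)/def2-SVP, and so are the harmonic frequencies; what is compared throughout is the reaction energy at B3LYP-D3(BJ)/def2-SVP in the gas phase; one definition serves both members: right-hand side less left-hand side, taken between the separate, relaxed molecules of the two sides; each free energy is that of ideal gases at 1 atm and 298.15 K; two molecules end as one in both reactions: translation and rotation are given up for vibration, a loss of entropy that the free energy counts and the electronic energy does not. The methoxycarbonyl member's reaction energy in electronic energy amounts to -47.4 kcal/mol, the methyl member's to -58.5 kcal/mol: a difference of 11.1 kcal/mol, and the methyl member lies lower. Taken in free energy, the reaction energy is -30.4 kcal/mol in the methoxycarbonyl member's case and -40.1 kcal/mol in the methyl member's, so that the methyl member lies 9.7 kcal/mol lower. The difference, the methyl member's reaction energy less the methoxycarbonyl member's, is itself a reaction energy: that of a formal exchange, the methyl member's reaction run forwards and the methoxycarbonyl member's run backwards. On going from electronic energy to free energy the reaction energy of the methoxycarbonyl member shifts by +17.0 kcal/mol, the one of the methyl member by +18.4 kcal/mol; that takes the difference from -11.1 kcal/mol to -9.7 kcal/mol: a change of 1.4 kcal/mol. The count for this class covers 329 pairs built from 315 reactions: a pair's difference changes by a median of 0.5 kcal/mol, against 17.5 kcal/mol for a reaction energy alone, both as sizes; in eight pairs out of ten the change is 1.3 kcal/mol or less; of 261 pairs with a lower member in electronic energy, that member is still the lower in free energy in 231, the other one in none, and the call is too close in 30; this pair was itself counted. On a further pair from this class, no correction is applied: the difference in electronic energy is taken over in free energy, and eight times out of ten that misses by 1.3 kcal/mol or less; the lower member stays the lower in 231 of 261 pairs that can be ranked; one reaction energy alone shifts by 17.5 kcal/mol in the median, at least double the 0.5 kcal/mol of a difference; the accuracy of the harmonic treatment is not what these counts test. This pair's own difference changes by 1.4 kcal/mol between the two settings, outside the rule's 1.3 kcal/mol; in electronic energy as in free energy, the lower reaction energy belongs to the methyl member.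

How often such an estimate holds was counted on some computed cases of the class; for further cases it may hold less often.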